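How far along its path does the saddle point of the step `CC[C:1](C(=O)OC)=[N+:2]=[N-:5].FC(F)(F)[C:7]#[CH:8]>>CC[C@:1]1(C(=O)OC)[N:2]=[N:5][C:7](C(F)(F)F)=[CH:8]1` lie, and where does that place it among the steps of its class?

The bonds to be made are C1-C8 and N5-C7, and the bonds to be reduced in order are C1-N2 and C8-C7. As drawn, from left to right, this step is a 1,3-dipolar cycloaddition of a diazo compound to an alkyne.

Take the diazo compound to begin with. Its reacting chain runs C1, N2, N5: C1 is joined to N2 by a double bond, N2 is joined to N5 by a double bond as drawn, N2 bears a positive formal charge and N5 a negative one. C1 bears two groups besides, an ethyl group and a methyl ester group, and the carbonyl carbon of the ester is bonded directly to C1. N5 is the terminal atom of the chain and bears nothing else.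

The alkyne is a small molecule. C7 and C8 are joined by a triple bond, C8 bears one hydrogen, and C7 bears the trifluoromethyl group.

The labels settle which end meets which. C1, the carbon with the ethyl and ester groups, bonds to C8, the carbon with the hydrogen. N5, the terminal nitrogen, bonds to C7, the carbon with the trifluoromethyl group. C1-C8 is a new bond, and N5-C7 is a new bond. C1-N2 drops to a single bond, and C8-C7 drops to a double bond. N2-N5 is drawn as a double bond on both sides of the arrow, and the formal charges on N2 and N5 are gone from the product. No bond breaks outright in the drawn scheme.

The product has a ring of five atoms, running C1, N2, N5, C7, C8 and back to C1. In that ring C1 is a saturated carbon and a stereocentre as drawn, bearing the ethyl group and the ester group. C7 keeps the trifluoromethyl group and C8 keeps its hydrogen.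

At the saddle point the reacting atoms form a ring of five atoms. What remains to be asked is how far C1-C8 and N5-C7 have come at that point, and where this step stands beside its class.

Energies are electronic, at B3LYP-D3(BJ)/def2-SVP in the gas phase, counted from the complex of the two partners; how far a bond has come means the share made of its change in Wiberg bond order between the path's two ends. This step's barrier is 17.0 kcal/mol and its reaction energy -41.9 kcal/mol. The saddle point in numbers: C1-C8 2.20 Å (bond order 0.31) and N5-C7 2.29 Å (bond order 0.25). At the saddle point the two forming bonds have come 27% of their way on the mean; its class, 233 steps computed alike, has a median of 27%, with eight of ten from 23% to 30%: this step lies inside that span. These steps split at their median reaction energy, -44.0 kcal/mol: the more downhill half has its saddle points at a median of 25%, the other half at 28%: in this class the bonds have come less far at the saddle points of the more downhill steps; this step is of the less downhill half. Its class beside two others computed alike, in the order of their median reaction energies; each gives that median and the median of how far the bonds have come at the saddle points: this step's own class, 233 steps: -44.0 kcal/mol, 27%; 434 steps of the kind a 1,3-dipolar cycloaddition of an azide to an alkene: -21.0 kcal/mol, 35%; 210 steps of the kind a Diels-Alder reaction of an azine with an alkene: -7.0 kcal/mol, 42%. In this step's class the bonds have come within 4 points of the class's median in eight of ten or more of the steps: so much to allow for on a next step of the class; less far the more downhill that next step is. At the more reliable ωB97M-V/def2-TZVP the median reaction energy for the Diels-Alder reaction of an azine with an alkene would be about -13 kcal/mol in place of -7.0 kcal/mol.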